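Looking at `C[C:4]#[N:5]` and `C=[C:8](O)[OH:3]`, the forecaster thought at once of a four-centre swap. The drawn structures give the bookkeeping. O3 is the hydroxyl oxygen on C8 of the second reactant, and C4 and N5 are the carbon and nitrogen of the cyano group. In the product `C=[C:8](O)/[N:5]=[C:4](/C)[OH:3]` the bond C8-O3 breaks, the bond C4-O3 forms and the bond C8-N5 forms, so the four reacting atoms make a ring of four at the saddle point.

The forecaster reasoned that C8 would take on positive charge as its bond to O3 stretched. It reasoned that the second hydroxyl group and the neighbouring double bond would spread that charge, and that this should make the bond cheaper to loosen, but it was mistaken about the double bond: C8 is vinylic, so that π bond is orthogonal to the emptying orbital. C8 was then expected to accept the lone pair on N5 readily. The forecaster judged C4 to be the natural place for an incoming oxygen, and it thought the methyl group would dampen that only mildly. Against this, the forecaster argued that the cyano carbon should be a weak partner for oxygen and that the nitrogen should be a weak partner for carbon. It reasoned that orbital overlap in so small a ring would be poor when no catalyst or proton relay helps. The barrier was therefore expected to be high, though the forecaster thought the hydroxyl group on C8 would take something off it. For the geometry, the forecaster pictured C8-N5 as partly made and C8-O3 as stretched but not yet gone. Making and breaking should then stand at a like degree, and the forecaster concluded that the transition state would be central.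

Bond orders (Wiberg, IAO basis) and IAO charges are ours, at B3LYP-D3(BJ)/def2-SVP on the geometries of the RGD1 data set. The saddle point and the energies are that set's own: electronic energies at B3LYP-D3/TZVP in the gas phase, each side as the set optimised it, each molecule on its own. The set assigned the saddle point to this reaction with a trained classifier, and it reports no path followed from it at a DFT level.

Now the ring itself. The calculation gives 1.98 Å for C8-N5 and 1.61 Å for C4-O3 and 1.80 Å for C8-O3 at the transition state. For the two bonds being made, the bond order of C8-N5 at the transition state, 0.39, is smaller than that of C4-O3, 0.63. The calculation puts the bond being given up as C8-O3 with a bond order of 0.48 at the transition state, and the cyano bond as C4-N5 with a bond order of 2.19. On the charge that the reasoning turned on, the calculation gives 0.41 e on C8 and -0.46 e on O3. On how far the changes have come: the three forming and breaking bonds have made 50% of their change in bond order on average.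

Next the energies. The calculation gives a 66.3 kcal/mol barrier above the separate reactants. For the balance between the two sides it gives a reaction energy that comes to -11.9 kcal/mol. For the way back it gives a reverse barrier of 78.2 kcal/mol above the product.

That leaves the verdicts, item by item. On the carbon-nitrogen distance: the blind forecast of 1.95 Å for C8-N5 at the transition state is 0.03 Å shorter than the calculated value and counts as a hit. On the carbon-oxygen distance: the forecast of 1.85 Å for C8-O3 is 0.05 Å longer than the calculated value and counts as a hit. On the character of the saddle point: the blind forecast that the transition state would be central holds: the transition state is central. On the height of the climb: the blind forecast of 40.0 kcal/mol for the barrier lies 26.3 kcal/mol under the calculated value.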